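`CC(C)/[CH:5]=[S+:8]/[O-:4].CN(C)C(=O)[CH:1]=[CH2:7]>>CC(C)[C@H:5]1[S:8][O:4][C@H:1](C(=O)N(C)C)[CH2:7]1`

`CC(C)/[CH:5]=[S+:8]/[O-:4].CC(C)O[CH:1]=[CH2:7]>>CC(C)O[C@H:1]1[O:4][S:8][C@H:5](C(C)C)[CH2:7]1`

The two reactions shown share their class: either one, taken from left to right as drawn, is a 1,3-dipolar cycloaddition of a sulfine (a thiocarbonyl oxide) to an alkene.

Both the dimethylcarbamoyl member and the isopropoxy member start from the same sulfine: C5 carries an isopropyl group and a hydrogen and is double-bonded to S8, and S8, with a positive formal charge, is bonded to O4, with a negative one. The partner on the left-hand side of each reaction is an alkene, with a methylene end at C7 and a substituted end at C1. The right-hand side of each is one neutral molecule, a saturated ring of five atoms running C5, S8, O4, C1, C7. Two bonds are new there, C5-C7 and O4-C1. C5-S8 drops to a single bond, and C7-C1 drops to a single bond; the formal charges on S8 and O4 are gone. The one group changed is the substituent on C1. In the dimethylcarbamoyl member it is a dimethylcarbamoyl group, bonded to C1 through its carbonyl carbon; in the isopropoxy member it is an isopropoxy group, bonded to C1 through its oxygen. On either side of the reaction the group sits directly on C1, an atom whose bonds change: on the left-hand side on an alkene carbon, on the right-hand side on the ring carbon bonded to O4 and C7.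

Neither the level nor the medium changes: each number is a reaction energy at B3LYP-D3(BJ)/def2-SVP in the gas phase; the structures of reactants and products were optimised once, at B3LYP-D3(BJ)/def2-SVP, and their harmonic frequencies come from that level too; a difference of 1.0 kcal/mol or less is too close to call; above that, the lower reaction energy is the more negative or less positive one; right-hand side less left-hand side, taken between the separate, relaxed molecules of the two sides: that is either member's reaction energy; free energy is meant at 298.15 K, with each molecule as an ideal gas at 1 atm; both reactions join two molecules into one; the entropy lost with the free motion of two molecules enters only the free energy, with a plus sign.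

In electronic energy the dimethylcarbamoyl member shows a reaction energy of -47.5 kcal/mol, the isopropoxy member one of -50.4 kcal/mol: the isopropoxy member is lower in reaction energy by 2.9 kcal/mol.

In free energy the reaction energy of the dimethylcarbamoyl member is -28.6 kcal/mol and that of the isopropoxy member -32.8 kcal/mol; the difference comes to 4.2 kcal/mol, and the lower value belongs to the isopropoxy member.

On paper, the isopropoxy member's reaction forwards and the dimethylcarbamoyl member's backwards add up to an exchange, whose energy is the isopropoxy member's reaction energy less the dimethylcarbamoyl member's.

The dimethylcarbamoyl member's reaction energy shifts by +18.9 kcal/mol between electronic energy and free energy; the isopropoxy member's shifts by +17.6 kcal/mol; the difference reads -2.9 kcal/mol in electronic energy and -4.2 kcal/mol in free energy and so changes by 1.3 kcal/mol.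

From 376 reactions of this class 480 pairs were formed and counted: one reaction energy shifts by 18.6 kcal/mol and a pair's difference by 0.5 kcal/mol (median sizes); in eight pairs out of ten the difference changes by 1.0 kcal/mol at most; a lower member can be named in electronic energy in 374 pairs: in free energy the same member is lower in 337, the other in none, and the call is too close in 37; this pair is part of that count.

If the pair is a new one of this class, carry the difference in electronic energy over unchanged; eight times out of ten the difference in free energy lies within 1.0 kcal/mol of that; in 337 of the 374 ranked pairs the lower member stays the same; single reaction energies are shifted at least twice as much, 18.6 kcal/mol against 0.5 kcal/mol in the median; what is measured is the change of the kind of energy, not the error of the harmonic treatment.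

The rule, applied to this pair, misses by 1.3 kcal/mol, outside the 1.0 kcal/mol allowed; the isopropoxy member stays the lower member, in electronic energy and in free energy.

How often such an estimate holds was counted on some computed cases of the class; for further cases it may hold less often.

Oxidised sulfur needs a larger basis than def2-SVP. The electronic reaction energies are better taken from ωB97M-V/def2-TZVP, which on the same geometries gives -38.2 kcal/mol for the dimethylcarbamoyl member and -41.4 kcal/mol for the isopropoxy member.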